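Here is today's case, so look at the board with me: `CCO/[CH:3]=[CH:6]/[CH2:2][B:7](Cl)Cl>>CCO[C@@H:3]([CH:6]=[CH2:2])[B:7](Cl)Cl`. The forecaster pictured boron bridging both ends of the three-carbon unit at the saddle point. As drawn, from left to right, this step is a 1,3-borotropic shift of an allylboron compound.

What can you read off the drawing for yourself? On the left, B7 sits on C2, a methylene end, and it carries two chlorines. C3 bears the ethoxy group and is joined to C6 by a double bond. On the right, B7 sits on C3, next to the ethoxy oxygen, and the methylene end C2 is part of a new double bond to C6. So the bond B7-C2 breaks and the new bond B7-C3 forms, while C2-C6 rises to a double bond and C6-C3 drops to a single bond.

Now, how would you reason if the structures were all you had? The forecaster reasoned that the two chlorines would make boron strongly electron-deficient, and that its empty orbital would engage the alkene readily. The forecaster mistakenly took the ethoxy group on the receiving carbon to push electron density toward the alkene end that boron approaches (in an enol ether the density goes to the far carbon, here C6), and expected that push to ease the climb. The forecaster concluded that the transition state would be central. From that mistaken premise, it reasoned that the ethoxy group would draw boron toward C3, and that B7-C3 would be slightly tighter at the saddle point than B7-C2. What would that mean in numbers? The forecaster guessed a height for the barrier, and it guessed a length for each of the two bonds to boron.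

So let us open the calculation, and take the geometry bond by bond. Begin with the bond that has to go: the optimised reactant has B7-C2 at 1.56 Å at the reactant end of the path. Move on to the saddle point of the path, and the calculation has B7-C2 at 1.95 Å at the transition state. The forecast of 2.25 Å for B7-C2 turned out 0.30 Å too long.

What about the new bond? Look at the far end of the path, where the product has B7-C3 at 1.59 Å at the product end of the path. Come back to the transition state, and you find B7-C3 at 1.72 Å at the transition state. The forecast of 2.15 Å for B7-C3 turned out 0.43 Å too long. Set the two bonds side by side, and B7-C3 at the transition state, 1.72 Å, is shorter than B7-C2, 1.95 Å.

How high is the climb to that structure? Here is the convention for every energy in this case: unless something else is named, barriers are counted from the minimum at the reactant end of the path and given in electronic energy, in the gas phase, at PBE0-D3(BJ)/def2-TZVP//B3LYP-D3(BJ)/def2-SVP. The calculation gives a barrier of 24.1 kcal/mol at PBE0-D3(BJ)/def2-TZVP//B3LYP-D3(BJ)/def2-SVP in the gas phase, in electronic energy, above the minimum at the reactant end of the path. The blind forecast of 14.0 kcal/mol for the barrier in electronic energy above the minimum at the reactant end of the path at PBE0-D3(BJ)/def2-TZVP//B3LYP-D3(BJ)/def2-SVP in the gas phase turned out 10.1 kcal/mol too low. And the two ends of the path? Next comes a 9.5 kcal/mol reaction energy at PBE0-D3(BJ)/def2-TZVP//B3LYP-D3(BJ)/def2-SVP in the gas phase, in electronic energy, between the minima at the two ends of the path.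

Now look inside the transition state, and start with a word on definitions: charges are IAO charges and bond orders are Wiberg bond orders in the IAO basis, at B3LYP-D3(BJ)/def2-SVP. Take the charges atom by atom, each one at the reactant end and then at the saddle point. Boron carries 0.19 e on B7 at the reactant end of the path, and then 0.11 e on B7 at the transition state. The methylene end carries -0.40 e on C2 at the reactant end of the path, and then -0.29 e on C2 at the transition state. The ethoxy-bearing carbon carries 0.07 e on C3 at the reactant end of the path, and then 0.00 e on C3 at the transition state.

What do the bonds do along the way? Along the path the bonds change in one stage. Around boron, the calculation has a B7-C3 bond order of 0.68 at the transition state and a B7-C2 bond order of 0.49. Within the carbon chain, you see a C2-C6 bond order of 1.38 and a C6-C3 bond order of 1.14.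

How far has each bond to boron come? B7-C3 has made 70% of its change in bond order, and B7-C2 has made 52% of its change in bond order. At the transition state, B7-C2 is less advanced than B7-C3. On average the two forming and breaking bonds stand at 61% of their change in bond order at the transition state. As for the place of this structure on the path, the blind forecast that the transition state would be central does not hold: the saddle point is late.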